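Groups around the reacting atoms, reading off `O([C@@H]1[C@@H]2OC(=O)C([C@H]1[C@@H]([C@@H]([C@]2(C=C)C)[C:2](=[CH2:5])C(=O)O)OC(=O)C(C)C)=C)C(=O)/C(=C\C)C.C[C:8](C)C>>C([C@@]1(C)[C@@H]2[C@@H](OC(/C(=C\C)C)=O)[C@H]([C@H](OC(C(C)C)=O)[C@@H]1[C:2](C(O)=O)[CH2:5][C:8](C)(C)C)C(=C)C(O2)=O)=C`: C2 carries the carboxylic acid group and a ring carbon of the substrate, and it is doubly bonded to C5. C5 is a bare methylene. C8 is the radical carbon of the tert-butyl radical, with three methyl groups on it.

C5-C8 forms, and C2-C5 becomes single.

The drawing shows an attack of a carbon radical on the unsubstituted end of an alkene that bears a carbonyl group.

From the structures, the forecaster reasoned that the nucleophilic radical would pass charge into the acceptor orbital of an alkene made electron-poor by the acid group. It reasoned that this polar help should ease the addition. The forecaster argued that a sigma bond replacing a pi bond would make the step clearly exothermic. The forecaster concluded that both factors should give an early transition state with a long forming bond. Hindrance at the bare methylene was expected to be minimal. The forecaster thought that soft modes between the partners would tighten at the saddle point, and that this should add to the free energy barrier.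

Geometry now. The alkene unit shows C2-C5 at 1.33 Å in the path's first minimum. The computation finds a C5-C8 distance of 2.36 Å at the saddle, beside C2-C5 at 1.36 Å at the transition state. The forecast of 2.32 Å for C5-C8 proved 0.04 Å too short. The other side of the step shows C5-C8 at 1.56 Å at the product end of the path, with C2-C5 at 1.50 Å at the product end of the path.

How large is the barrier? Barriers start from the complex of the two partners, as gas-phase free energy (1 atm, 298 K, low modes after Grimme). The neural network potential OrbMol v2 provided energies and geometries. For this addition the calculation arrives at a barrier of 3.0 kcal/mol. The blind forecast of 7.0 kcal/mol for the barrier turned out 4.0 kcal/mol too high. The energy balance of the step comes to a reaction energy of -22.0 kcal/mol between the path's two minima. A single arrangement and conformer of the partners was followed, and a lower one may exist. The potential was fitted to ωB97M-V/def2-TZVPD.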